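A: Start with the drawn reactant, `COC(=O)O[C:6]([CH2:8][O:7][CH:2]=[CH2:4])=[CH2:5]`. The methyl carbonate group sits on C6, the middle carbon of an allyl unit whose two ends are C5 and C8.

B: What do those two ends carry?

A: C5 is a bare methylene end, double-bonded to C6. C8 is a methylene too, single-bonded to C6, and it carries O7.

B: And what sits on O7?

A: A vinyl group made of C2 and C4, with C4 as its methylene end. C2 carries one hydrogen. Along the chain from C4 through C2, O7, C8 and C6 to C5, the one group other than hydrogen is the carbonate on C6.

B: Which bonds have to change on the way to `C=C(CCC=O)OC(=O)OC`?

A: The whole change is `COC(=O)O[C:6]([CH2:8][O:7][CH:2]=[CH2:4])=[CH2:5]>>COC(=O)O[C:6](=[CH2:8])[CH2:5][CH2:4][CH:2]=[O:7]`. C4-C5 forms and O7-C8 breaks. C2-O7 rises to a double bond, the aldehyde of the product. C8-C6 rises to a double bond, and C6 keeps its carbonate. C4-C2 drops to a single bond, and C6-C5 drops to a single bond.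

B: One carbon-carbon bond is made and one carbon-oxygen bond is lost. Where is the fork?

A: In the shape. Both paths make and break exactly these bonds, and the reacting atoms form a ring of six atoms at the transition state. On one path that ring is a chair, on the other a boat.

B: Same atoms and same bonds, then, under two names: the chair path and the boat path. Was there a forecast from the drawing alone?

A: Yes, and the forecaster reasoned that the chair would keep the two partial bonds staggered across the ring. The forecaster argued that the boat would eclipse the terminal pairs and would give poorer overlap of the breaking and forming orbitals. The forecaster thought that the carbonate on C6 would point outward in either shape and would not tell chair from boat. The forecaster judged that the bare terminal carbons would charge no penalty to the chair. The forecaster expected that the chair path would have the lower barrier. It guessed a gap of the size that eclipsing and poorer overlap should cost a boat with no substituents.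

B: Now the barriers.

A: Barriers are counted from the reactant at its lowest located minimum; unless something else is named they are given in electronic energy, in the gas phase, at ωB97M-V/def2-TZVP//B3LYP-D3(BJ)/def2-SVP. The blind forecast that the chair path would have the lower barrier holds: the barrier in electronic energy above the reactant at its lowest located minimum at ωB97M-V/def2-TZVP//B3LYP-D3(BJ)/def2-SVP in the gas phase on the boat path, 36.9 kcal/mol, is higher than that on the chair path, 34.7 kcal/mol.

B: And the size of the gap?

A: The blind forecast of 6.0 kcal/mol for the gap by which the chair path would lie below the other, both barriers taken in electronic energy above the reactant at its lowest located minimum at ωB97M-V/def2-TZVP//B3LYP-D3(BJ)/def2-SVP in the gas phase, came out 3.8 kcal/mol too large.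

B: Put that gap on its own.

A: In the calculation, the barrier in electronic energy above the reactant at its lowest located minimum at ωB97M-V/def2-TZVP//B3LYP-D3(BJ)/def2-SVP in the gas phase of the chair path lies 2.2 kcal/mol below that of the boat path. The chair path is favoured over the boat path, of the paths computed.

B: Both paths lead to the same molecule. What of the product side?

A: The reaction energy in electronic energy between the separate, relaxed molecules of the two sides at ωB97M-V/def2-TZVP//B3LYP-D3(BJ)/def2-SVP in the gas phase on the boat path, -18.4 kcal/mol, and that on the chair path, -18.4 kcal/mol, are about the same.

B: Then on to the transition states. Which distances come next?

A: The two bonds that form and break. By bond order is meant the Wiberg bond order in the IAO basis, by charge the IAO charge, at B3LYP-D3(BJ)/def2-SVP. The optimised structures have 2.31 Å for C4-C5 and 1.90 Å for O7-C8 at the chair transition state and 2.36 Å for C4-C5 and 1.92 Å for O7-C8 at the boat transition state.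

B: How do those two bonds compare inside the chair structure?

A: At the chair transition state, C4-C5 is less advanced than O7-C8.

B: And inside the boat structure?

A: At the boat transition state, O7-C8 is further along than C4-C5.

B: Where does each structure stand along its path?

A: The transition state is central in both paths.

B: What do the two structures share?

A: The two paths are about the same in the O7-C8 distance, the charge on O7 and the charge on C8, all at the transition state.

B: Then look at the other bond, C4-C5.

A: C4-C5 at the chair transition state, 2.31 Å, is shorter than that bond at the boat transition state, 2.36 Å.

B: And the charges on the two carbons of that bond?

A: The charge on C4 at the chair transition state, -0.30 e, is more positive than that at the boat transition state, -0.33 e. At C5 the chair structure has -0.26 e on C5 at the chair transition state, and the boat structure has -0.24 e on C5 at the boat transition state.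

B: And the barriers at the level of the geometries?

A: The barrier in electronic energy above the reactant at its lowest located minimum at B3LYP-D3(BJ)/def2-SVP in the gas phase on the boat path, 32.0 kcal/mol, is higher than that on the chair path, 29.3 kcal/mol.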